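Take this step and read it with me: `COC(=O)[C:7]#[N+:9][S-:6].CC(C)(C)C(=O)[CH:4]=[CH2:8]>>COC(=O)[C:7]1=[N:9][S:6][C@H:4](C(=O)C(C)(C)C)[CH2:8]1`. What sits on the reacting atoms? Start with the partner `COC(=O)[C:7]#[N+:9][S-:6]`. C7 carries a methyl ester group and is drawn with a triple bond to N9. N9 bears a formal positive charge. S6, bonded to N9, bears a formal negative charge and carries no other group.

Now the other partner, `CC(C)(C)C(=O)[CH:4]=[CH2:8]`. Its double bond runs between C4 and C8. C8 is a bare methylene end with two hydrogens. C4 has one hydrogen and carries a ketone carbonyl, and the carbonyl carbon in turn carries a tert-butyl group. So you have one end of the double bond with a substituent and one end with none.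

As drawn, from left to right, this step is a 1,3-dipolar cycloaddition of a nitrile sulfide to an alkene.

Compare the two sides of the arrow. Two bonds form, C7-C8 and S6-C4. Notice the pairing: C7 meets the bare methylene end, and S6 meets the substituted carbon C4. C8-C4 drops to a single bond. C7-N9 is drawn triple on the left and double on the right. The ester group stays on C7 and the ketone carbonyl stays on C4. The drawn product holds a five-membered ring, and the formal charges of the left side are gone from it.

That leaves several questions open. Where on the path does the transition state lie? How high is it? Does the path run through a single stage? And at what point does each new bond reach the midpoint of its change? Those answers need the calculation, so let us walk the path from the reactant end.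

For the walk you need two conventions. The level is B3LYP-D3(BJ)/def2-SVP in the gas phase and the energies are given in electronic energy, unless something else is named; a barrier is counted from the complex of the two partners. Charges are IAO charges and bond orders are Wiberg bond orders in the IAO basis.

Where is the transition state, then? In the calculation, the transition state lies at 28% of the stretch of the path in which the bonds change. Judged by how far the bond changes have come, the transition state is early.

Stop at the saddle point and look at the two atom pairs that must become bonds, C7-C8 and S6-C4. 28% into the stretch of the path in which the bonds change, the electronic energy at B3LYP-D3(BJ)/def2-SVP in the gas phase stands at 9.6 kcal/mol above the complex of the two partners; C7-C8 is 2.25 Å long (bond order 0.25), S6-C4 is 2.94 Å long (0.16).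

How high is that climb? The path's own figure is a barrier of 9.6 kcal/mol in electronic energy above the complex of the two partners at B3LYP-D3(BJ)/def2-SVP in the gas phase. Beside it stands a barrier of 11.5 kcal/mol in electronic energy above the complex of the two partners at ωB97M-V/def2-TZVP//B3LYP-D3(BJ)/def2-SVP in the gas phase.

And how many stages does the path pass through? The path runs in one stage.

Now take the two new bonds one at a time and ask for the midpoint of each. C7-C8 reaches half of its change at 43% of the stretch of the path in which the bonds change, and S6-C4 reaches half of its change at 55% of that stretch.

Go on past the saddle point and measure the same two distances again. 99% into the stretch of the path in which the bonds change, the electronic energy at B3LYP-D3(BJ)/def2-SVP in the gas phase stands at 30.9 kcal/mol below the complex of the two partners; C7-C8 is 1.52 Å long (bond order 0.98), S6-C4 is 2.10 Å long (0.82). At 99% of that stretch the path is not yet at its end: the energy there lies 5.4 kcal/mol above the minimum at the product end of the path. The calculation finds a reaction energy in electronic energy between the minima at the two ends of the path at B3LYP-D3(BJ)/def2-SVP in the gas phase that comes to -36.3 kcal/mol. B3LYP-D3(BJ)/def2-SVP puts this step's reaction energy too high: on the same geometries ωB97M-V/def2-TZVP gives -48.0 kcal/mol.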